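Bonds to make and break in `O=C1CC[N+:2](=[CH2:6])[N-:4]1.C[C:5]#[C:7]C1CCC1>>C[C:5]1=[C:7](C2CCC2)[N:4]2C(=O)CC[N:2]2[CH2:6]1`: C6-C5 and N4-C7 form, C6-N2 drops to a single bond, and C5-C7 goes from triple to double, with no pair of atoms coming apart. As drawn, from left to right, this step is a 1,3-dipolar cycloaddition of an azomethine imine to an alkyne. Left side, first molecule: a five-membered ring made of a carbonyl carbon, two methylene carbons and two adjacent nitrogens. N2 carries the formal plus charge and a double bond out of the ring to the methylene carbon C6. N4 carries the formal minus charge and is bonded to N2 and the carbonyl carbon. Left side, second molecule: C5 bears a methyl group and C7 a cyclobutyl group, one substituent on each alkyne carbon. Right side: one molecule, a bicycle of two five-membered rings fused through the nitrogen-nitrogen bond. The new ring runs N2, C6, C5, C7, N4. Here C6 is a ring methylene bonded to N2 and C5. N4 is bonded to N2, C7 and the carbonyl carbon, and N2 to N4, C6 and a methylene carbon of the older ring. Neither nitrogen bears a formal charge on the right. The two levels differ in how the energy is computed, not in the structures: the geometries are those of B3LYP-D3(BJ)/def2-SVP; the comparison is of electronic energies in the gas phase; by reaction energy is meant the difference between the separate, relaxed molecules of the two sides. At M06-2X/def2-TZVP this step's reaction energy is -53.6 kcal/mol; at ωB97M-V/def2-TZVP it is -57.7 kcal/mol: a shift of -4.1 kcal/mol. Among the 448 steps counted for this class, the same change of level shifts the reaction energy by -3.5 kcal/mol in the median, by -4.1 kcal/mol to -2.6 kcal/mol in eight of ten; this step, one of those counted, lies at the lower end of that span. For a further step in this class, the class's rule gives that step's reaction energy at ωB97M-V/def2-TZVP as the one at M06-2X/def2-TZVP less 3.5 kcal/mol, usually to within 0.9 kcal/mol (how far that span reaches from its median); that margin is on the change of level alone. On this step: -53.6 kcal/mol less 3.5 kcal/mol gives -57.1 kcal/mol, where ωB97M-V/def2-TZVP gives -57.7 kcal/mol, 0.6 kcal/mol away, inside the margin; taken over unchanged, the value at M06-2X/def2-TZVP would lie 4.1 kcal/mol from the one at ωB97M-V/def2-TZVP.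

How often such an estimate holds was counted on some computed cases of the class; for further cases it may hold less often.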